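The forecaster thought of the ring carbon flanked by an oxygen and a ketone carbon as the atom to watch. The step as drawn is `O=[N+]([O-])c1cccc([C:1]2=[CH:8][C:6](=[O:2])[C:9](=[O:5])[O:3]2)c1>>O=[N+]([O-])c1cccc([C:1]([CH:8]=[C:6]=[O:2])=[O:3])c1.[C-:9]#[O+:5]`. The step drawn here, read from left to right, is a loss of carbon monoxide from a furan-2,3-dione to an alpha-oxoketene.

Reading the reactant by hand: it has a five-membered ring with one oxygen in it. Going round, the atoms are O3, C1, C8, C6, C9 and back to O3. C1 carries the aryl ring with its nitro group in the meta position, C6 carries O2 as a ketone, and C9 carries O5 as the lactone carbonyl. Two bonds break, O3-C9 and C9-C6, and C9 leaves with O5 as carbon monoxide, with C9-O5 rising to a triple bond. On what stays behind, O3-C1 rises to a double bond, C8-C1 drops to a single bond, and C6-C8 rises to a double bond. That gives an aryl ketone at C1 and a ketene at the C6 end.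

The forecaster reasoned that C9-C6 should stretch further at the transition state. It reasoned that this bond joins two carbonyl carbons and should be weakened by dipole repulsion and by the ketene character that C6 takes on. O3-C9 was expected to keep some ester character and to stay shorter. The forecaster inferred a barrier from the class of the step. The forecaster concluded that the transition state would be central.

Now the geometry, beginning with the two ring bonds of C9 as a pair. The optimised reactant has an O3-C9 distance of 1.39 Å at the reactant end of the path and a C9-C6 distance of 1.56 Å. The saddle point connecting the two ends has a single imaginary frequency of 277i cm-1. Its carbon-oxygen contact comes out as an O3-C9 distance of 2.08 Å at the transition state. The forecast of 1.75 Å for O3-C9 is 0.33 Å shorter than the calculated value. Its carbon-carbon contact comes out as a C9-C6 distance of 2.06 Å. The forecast of 2.05 Å for C9-C6 is 0.01 Å shorter than the calculated value and counts as a hit. But the guess that C9-C6 would stretch further while O3-C9 stayed shorter does not hold: O3-C9 has lengthened more.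

How high is the climb to this point? What follows is electronic energy at ωB97M-V/def2-TZVP on geometries from B3LYP-D3(BJ)/def2-SVP in the gas phase wherever nothing else is named, with each barrier counted from the minimum at the reactant end of the path. The barrier in electronic energy above the minimum at the reactant end of the path in the gas phase, always with the saddle point and the minima on both sides as optimised at B3LYP-D3(BJ)/def2-SVP, comes to 27.0 kcal/mol at B3LYP-D3(BJ)/def2-SVP, 23.9 kcal/mol at B3LYP-D3(BJ)/def2-TZVP, 31.0 kcal/mol at PBE0-D3(BJ)/def2-TZVP, 28.0 kcal/mol at ωB97X-D/6-311+G(d,p) and 26.9 kcal/mol at ωB97M-V/def2-TZVP. The blind forecast of 27.0 kcal/mol for the barrier in electronic energy above the minimum at the reactant end of the path at ωB97M-V/def2-TZVP//B3LYP-D3(BJ)/def2-SVP in the gas phase lies 0.1 kcal/mol over the calculated value and counts as a hit. The other end of the path comes with a reaction energy of 10.7 kcal/mol in electronic energy between the minima at the two ends of the path at ωB97M-V/def2-TZVP//B3LYP-D3(BJ)/def2-SVP in the gas phase.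

Next, the medium. Going from the gas phase to the SMD (solvation model based on density) continuum model of acetonitrile at B3LYP-D3(BJ)/def2-SVP, in electronic energy, raises the barrier, counted from the reactant at its lowest located minimum, by 4.9 kcal/mol. For the other solvent, going from the gas phase to the SMD (solvation model based on density) continuum model of toluene at B3LYP-D3(BJ)/def2-SVP, in electronic energy, raises the barrier, counted from the reactant at its lowest located minimum, by 3.0 kcal/mol.

What does the saddle point look like in terms of bonding? Bond orders are Wiberg bond orders in the IAO basis and charges are IAO charges, at B3LYP-D3(BJ)/def2-SVP. The pair that breaks shows O3-C9 with a bond order of 0.24 at the transition state and C9-C6 with a bond order of 0.37. The departing unit has C9-O5 with a bond order of 2.40. On the skeleton that stays, the calculation has O3-C1 with a bond order of 1.55, C8-C1 with a bond order of 1.22 and C6-C8 with a bond order of 1.43. The ketene end also carries O2-C6 with a bond order of 1.95.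

For the charge on the departing carbon, the reactant has C9 with a charge of 0.47 e at the reactant end of the path, and the saddle point has C9 with a charge of 0.28 e at the transition state.

Turning to the motion along the reaction coordinate, of the stretching of the two breaking bonds in the imaginary mode, C9-C6 makes up 66%. Along the path the bonds change in one stage. How far have the two ring bonds come? O3-C9 has made 76% of its change in bond order at the transition state, and C9-C6 has made 57% of its change in bond order. On average the two breaking bonds stand at 67% of their change in bond order. The blind forecast that the transition state would be central does not hold: the saddle point is late.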